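A: Take `N/[CH:2]=[CH:10]\[CH3:8].N[CH:12]=[CH2:4]>>N[CH:12]([CH3:4])[CH:2](N)[CH:10]=[CH2:8]` as the first reaction and `C[C:5](=O)[O:7]O.N[CH:3]=[O:14]>>C[C:5](=O)[O:14][CH:3](N)[O:7]O` as the second reaction.

B: Begin with what goes into the first reaction. Give me the groups on C2 and C12.

A: Two small alkenes go in, and each carries one amino group on an alkene carbon. In the molecule with three carbons, C2 bears the amino group and one hydrogen and stands doubly bonded to C10. C10 bears one hydrogen and joins C8, a methyl carbon with three hydrogens, H8 among them. In the molecule with two carbons, C12 bears the amino group and one hydrogen, and C4 is a methylene end doubly bonded to C12.

B: H8 starts on C8. Follow it across the arrow.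

A: H8 moves to the methylene end of the other molecule. C8-H8 breaks and H8-C4 forms, so C4 ends as a methyl carbon with three hydrogens. In the same step C2-C12 forms, and this new bond joins the two molecules into one chain of five carbons.

B: Now the double bonds. Take C2-C10, C8-C10 and C12-C4 in turn.

A: C2-C10 drops to a single bond. C8-C10 rises to a double bond. C12-C4 drops to a single bond. The alkene of the chain has thus moved along by one carbon, away from the carbon with the amino group, and the alkene of the other molecule is gone.

B: Describe the product as a whole, starting from C2 and C12.

A: It is one open chain of five carbons with a single alkene, at the end that holds C10 and C8. C2 and C12 are now neighbours, each with one amino group and one hydrogen. C2 carries the vinyl end, and C12 carries the new methyl group. The amino groups stay on the atoms that held them at the start. Two molecules with one alkene each have become one molecule with one alkene. At the transition state the reacting atoms form a ring of six atoms: H8, C8, C10, C2, C12 and C4. All barriers here stand at ωB97M-V/def2-TZVP on geometries from B3LYP-D3(BJ)/def2-SVP in the gas phase; each barrier is counted from the separated molecules. Zero-point and thermal terms come from a frequency calculation at B3LYP-D3(BJ)/def2-SVP, at 298.15 K. The barrier of the first reaction, kind by kind, in kcal/mol: 42.4 (electronic energy), 41.5 (with zero-point energy), 40.4 (enthalpy), 54.3 (free energy, harmonic, 1 atm), 52.4 (free energy, low modes after Grimme, 1 M).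

B: Now the second reaction. Name what stands on C5 and on C3.

A: One molecule is an acetyl group on a peroxide. C5 is its carbonyl carbon, with a methyl group and a doubly bonded oxygen. O7 is bonded to C5 on one side and to a hydroxyl oxygen on the other. The other molecule is formamide: C3 bears one hydrogen and an amino group and stands doubly bonded to its carbonyl oxygen O14.

B: C5-O7 is the bond to watch. Say where C5 goes.

A: C5-O7 breaks and C5-O14 forms, so the acetyl group passes from O7 to O14. In the same step O7-C3 forms, and C3-O14 drops to a single bond. The oxygen that was doubly bonded to C3 now bridges C3 and C5.

B: Keep to C3 and describe what it holds in the product.

A: C3 holds four single bonds: to its hydrogen, to the amino nitrogen, to O14 and to O7. O7 still bears its hydroxyl group, so a hydroperoxy group now stands on C3. Beside it, O14 carries the acetyl group as an ester. Of the two carbonyl groups that went in, the one on C5 remains and the one on C3 is gone. Every hydrogen stays on the atom that held it, and the methyl group on C5 stays as drawn. At the transition state the reacting atoms form a ring of four atoms: C5, O7, C3 and O14. From electronic energy to free energy, the second reaction's barrier in kcal/mol reads 37.7 (electronic energy), 39.3 (zero-point energy added), 38.2 (enthalpy), 52.3 (free energy, harmonic, 1 atm), 50.2 (free energy, low modes after Grimme, 1 M).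

B: Now the amino groups and the bonds in both drawings.

A: Each reaction forms two bonds and breaks one, and each ends as one open molecule with no ring. In each, a carbon that bears an amino group takes on a new bond, and the bonds to nitrogen stay as drawn in both. The elements differ: the first reaction holds carbon, nitrogen and hydrogen alone, and the second reaction adds oxygen. The first reaction makes one carbon-carbon bond and one carbon-hydrogen bond and breaks a carbon-hydrogen bond. The second reaction makes two carbon-oxygen bonds and breaks a carbon-oxygen bond. What travels in the first reaction is a lone hydrogen, and in the second reaction an acetyl group. The ring of reacting atoms has six members in the first reaction and four in the second. The first product bears two amino groups and an alkene; the second bears one amino group, an ester and a hydroperoxy group.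

B: Count the molecules on each side of both arrows.

A: Two stand on the left of each arrow and one stands on the right. From 1 atm to 1 M both free-energy barriers fall by 1.9 kcal/mol at 298.15 K (RT ln 24.46): in each reaction two molecules become one saddle point. What is left of the last step once the standard state is set aside, about +0.1 in the first reaction and about -0.1 kcal/mol in the second, is the low modes' treatment after Grimme.

B: Set the two reactions next to each other now.

A: Side by side, in the first reaction a hydrogen is among the atoms whose bonds form or break, in the second reaction none is; both start from two molecules and end as one; the two are paired because their electronic barriers lie within 5.0 kcal/mol, their heavy atoms within three, they share no molecule and are not of one class. In electronic energy the first reaction's barrier is the higher by 4.7 kcal/mol, in free energy (low modes after Grimme, 1 M) by 2.2 kcal/mol: the gap has shrunk by 2.5 kcal/mol. Zero-point energy gives -2.5, the step to enthalpy 0.0, the step to free energy -0.2 and the last step +0.2 kcal/mol to the first reaction's barrier less the second's: in sum -2.5 kcal/mol, from +4.7 kcal/mol in electronic energy to +2.2 kcal/mol in free energy (low modes after Grimme, 1 M); a plus raises the first reaction's barrier against the second's. The largest of the four parts is that of zero-point energy; that step leads in 57 of every 100 pairs of this kind (a hydrogen at the changing bonds in one reaction alone; both from two molecules to one) drawn as this one is, computed alike, in which one step leads at all. With zero-point energy the first reaction's barrier changes by -0.9 and the second reaction's by +1.6 kcal/mol: the lower step, by 2.5 kcal/mol, is the first reaction's.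

B: C8-H8 sits on the methyl carbon C8, the chain atom bonded to C10 in the reactant drawn with the amino group on C2.

A: In the calculation, the first reaction has twelve modes above 2,500 cm-1 in the two separate molecules and eleven at the saddle point; the second has seven and seven; in both the first count equals the number of bonds to hydrogen atoms; C8-H8, the one bond to hydrogen that breaks in the first reaction, stands beside one such mode that is missing at its saddle point; the second reaction has no bond to hydrogen that breaks and keeps every such mode. Across both drawings, with stretches of bonds to hydrogen on one side and everything else on the other, the modes above 2,500 cm-1 move the first reaction's barrier by -4.7 and the second's by +0.1 kcal/mol: the first reaction's part is the lower by 4.8 kcal/mol; all other modes together move the first's by +3.8 and the second's by +1.5 kcal/mol. For our own pair, as in 67 of 100 pairs of this kind, the reaction with a hydrogen among the atoms whose bonds form or break has the lower zero-point step; this share is counted over all pairs of the kind, and asks only which zero-point step is the lower. Stretches of bonds to hydrogen make up the modes above 2,500 cm-1; the first reaction's saddle point has one such stretch fewer than the two separate molecules, that of the bond to hydrogen that breaks, and that stretch's zero-point energy comes off the barrier; of the 4.8 kcal/mol that the modes above 2,500 cm-1 put between the two zero-point steps, all other modes together take back 2.3 kcal/mol.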